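Start with me at the reactant end of the path, class, and read the whole step as drawn: `c1csc([C:3]#[N+:2][O-:1])c1.C[C:7]([N+](=O)[O-])=[CH2:4]>>C[C@:7]1([N+](=O)[O-])[C:3](c2cccs2)=[N:2][O:1][CH2:4]1`.

As drawn, from left to right, this step is a 1,3-dipolar cycloaddition of a nitrile oxide to an alkene.

On the left you have two molecules. In one of them, `[O-:1][N+:2]#[C:3]c1cccs1`, C3 carries a thiophene ring, joined through the ring carbon next to sulfur, and C3 is triply bonded to N2. N2 is bonded in turn to O1, and the formal charges are plus on N2 and minus on O1. In the other, `[CH2:4]=[C:7](C)[N+](=O)[O-]`, C7 carries a methyl group and a nitro group, and a double bond joins C7 to the methylene end C4.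

Now read across the arrow, and you will see what has to happen. C3 and O1 are the two ends of the chain C3, N2, O1, while C7 and C4 are the two ends of the double bond. Two bonds form: C3-C7 and O1-C4. The atoms C7, C3, N2, O1 and C4 then make up a ring of five atoms. The triple bond C3-N2 becomes the double bond of that ring, and C7-C4 drops to a single bond. In the drawn ring, C7 holds the methyl group and the nitro group, and the thiophene ring stays on C3.

All of that comes from the drawing alone. For the energies and distances along the way, you need the calculation. For the numbers from here on, energies are given in electronic energy at B3LYP-D3(BJ)/def2-SVP in the gas phase and a barrier is counted from the complex of the two partners, unless something else is named. Bond orders are Wiberg bond orders in the IAO basis.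

Keep your eye on two pairs of atoms, C3 with C7 and O1 with C4. Once 2% of the stretch of the path in which the bonds change lies behind, the electronic energy at B3LYP-D3(BJ)/def2-SVP in the gas phase has come to 6.7 kcal/mol above the complex of the two partners; C3-C7 measures 2.68 Å (bond order 0.03), O1-C4 measures 2.43 Å (0.08).

Where does the transition state lie? 40% of the stretch of the path in which the bonds change lies before the transition state.

How high does it stand? The calculation finds a barrier of 14.9 kcal/mol at B3LYP-D3(BJ)/def2-SVP in the gas phase, in electronic energy, above the complex of the two partners. Right beside it stands a barrier of 16.6 kcal/mol at ωB97M-V/def2-TZVP//B3LYP-D3(BJ)/def2-SVP in the gas phase, in electronic energy, above the complex of the two partners.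

How far have the bond changes come at that saddle point? Judged by how far the bond changes have come at the transition state, 31% on average (under 40% early, over 60% late), the transition state is early; the per cent of the stretch says where it lies on the way, which is another measure. Along the path the bonds change in one stage.

Now go back to the same two pairs, C3 with C7 and O1 with C4. Once 48% of the stretch of the path in which the bonds change lies behind, the electronic energy at B3LYP-D3(BJ)/def2-SVP in the gas phase has come to 14.2 kcal/mol above the complex of the two partners; C3-C7 measures 2.18 Å (bond order 0.34), O1-C4 measures 1.99 Å (0.43).

The path goes on beyond the point at 48% of that stretch: the energy there is still 45.2 kcal/mol above the minimum at the product end of the path. The calculation gives a reaction energy of -31.0 kcal/mol at B3LYP-D3(BJ)/def2-SVP in the gas phase, in electronic energy, between the minima at the two ends of the path. On the same geometries the more reliable ωB97M-V/def2-TZVP gives this step a reaction energy of -40.2 kcal/mol.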